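In `O=C1CC[N+:9](=[CH2:7])[N-:5]1.C[C:2]#[C:4]C=O>>C[C:2]1=[C:4](C=O)[N:5]2C(=O)CC[N:9]2[CH2:7]1` two bonds have to be made, C7-C2 and N5-C4, and none has to be broken. As drawn, from left to right, this step is a 1,3-dipolar cycloaddition of an azomethine imine to an alkyne. The azomethine imine is a five-membered ring built from N5, N9, two methylene carbons and a carbonyl carbon, with the carbonyl carbon bonded to N5. N9 carries the formal positive charge and an exocyclic double bond to the methylene carbon C7, while N5 carries the formal negative charge. The alkyne is a four-carbon chain in which a triple bond joins C2 to C4; C2 bears a methyl group and C4 bears a formyl group. C7 bonds to the methyl-bearing C2, and N5 bonds to the formyl-bearing C4. The C7-N9 double bond drops to a single bond, and the C2-C4 triple bond drops to a double bond. The product carries no formal charge and has a new five-membered ring of N5, C4, C2, C7 and N9, which shares N5 and N9 with the original ring. Barriers from the separated molecules, in electronic energy, in the gas phase, on geometries optimised at B3LYP-D3(BJ)/def2-SVP. Between M06-2X/def2-TZVP and ωB97M-V/def2-TZVP this step's barrier moves by -0.5 kcal/mol: from 10.2 kcal/mol to 9.7 kcal/mol. In its class the 392 steps computed alike have a median move of -1.1 kcal/mol; eight of ten moves range from -1.6 kcal/mol to -0.5 kcal/mol: this step lies at the upper edge of that span. For a next step computed alike, put the ωB97M-V/def2-TZVP barrier at the M06-2X/def2-TZVP barrier plus the class's median, allowance 0.6 kcal/mol: no fewer than eight of ten counted steps lay within the allowance. Left as they are, this step's two barriers are 0.5 kcal/mol apart; adding the median gives 9.1 kcal/mol and leaves 0.6 kcal/mol: within the allowance; here the barrier at M06-2X/def2-TZVP taken as it is lies nearer than the sum. This step is itself among the 392 steps counted.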